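`C/[N:8]=[N+:2](\C)[N-:4]C(=O)C(F)(F)F.CCO[C:1]#[CH:3]>>CCO[C:1]1=[CH:3][N:8](C)[N:2](C)[N:4]1C(=O)C(F)(F)F`

`COC(=O)[N-:4]/[N+:2](C)=[N:8]/C.CCO[C:1]#[CH:3]>>CCO[C:1]1=[CH:3][N:8](C)[N:2](C)[N:4]1C(=O)OC`

Each of the two reactions drawn here, read from left to right, is a 1,3-dipolar cycloaddition of an azimine to an alkyne.

The trifluoroacetyl member and the methoxycarbonyl member differ in one group: N4 of the azimine carries a trifluoroacetyl group in the former and a methoxycarbonyl group in the latter. The rest of the two drawings is the same. The azimine is a chain of three nitrogen atoms, N8, N2 and N4. N8 bears a methyl group and is drawn with a double bond to N2; N2 bears another methyl group and a formal positive charge; N4 bears the formal negative charge and the varied group. The partner in both reactions is a terminal alkyne: C3 carries the hydrogen atom, and C1 carries an ethoxy group through its oxygen atom. Two bonds form, N8-C3 and N4-C1, so the two ends of the nitrogen chain are joined to the two alkyne carbons. No bond breaks. N8-N2 drops to a single bond, and C3-C1 drops to a double bond. The varied group sits directly on N4, an atom that gains a bond, and is attached there through its carbonyl carbon. Each product is a ring of five atoms, C1, C3, N8, N2 and N4, with the ethoxy group on C1, the hydrogen atom on C3, a methyl group on each of N8 and N2, and the varied group on N4; it is drawn without formal charges.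

Which barrier is the lower is said only for gaps over 1.0 kcal/mol; every barrier below is an electronic energy in the gas phase; one set of geometries, from B3LYP-D3(BJ)/def2-SVP, serves both levels; a barrier means, for both members, the height above the separated molecules.

The trifluoroacetyl member comes to a barrier of 3.7 kcal/mol at B3LYP-D3(BJ)/def2-SVP, the methoxycarbonyl member to one of 5.3 kcal/mol, a gap of 1.6 kcal/mol with the trifluoroacetyl member as the lower.

The barriers at B3LYP-D3(BJ)/def2-TZVP are 10.2 kcal/mol for the trifluoroacetyl member and 11.0 kcal/mol for the methoxycarbonyl member; with 0.8 kcal/mol between the two, the barriers are too close to call.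

The trifluoroacetyl member's barrier moves by +6.5 kcal/mol from B3LYP-D3(BJ)/def2-SVP to B3LYP-D3(BJ)/def2-TZVP, the methoxycarbonyl member's by +5.7 kcal/mol; taken as the methoxycarbonyl member's barrier less the trifluoroacetyl member's, the gap is +1.6 kcal/mol at B3LYP-D3(BJ)/def2-SVP and +0.8 kcal/mol at B3LYP-D3(BJ)/def2-TZVP, a move of 0.8 kcal/mol.

With 532 pairs of 359 reactions of this class counted, a single barrier moves by a median of 5.1 kcal/mol, the gap of a pair by a median of 0.6 kcal/mol, signs left aside; eight of ten gaps keep within 1.4 kcal/mol; 355 of the pairs have a gap that is called at B3LYP-D3(BJ)/def2-SVP: at B3LYP-D3(BJ)/def2-TZVP the order is kept in 311 of these, turned round in none and too close to call in 44; this pair is among those counted.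

Turning to a further pair of the class, the gap at B3LYP-D3(BJ)/def2-TZVP is estimated as the gap at B3LYP-D3(BJ)/def2-SVP, plus or minus 1.4 kcal/mol in eight cases of ten; the barriers themselves move at least twice as far: 5.1 kcal/mol in the median against 0.6 kcal/mol; none of these numbers says how accurate either level is.

With 0.8 kcal/mol, the move of this pair's gap lies within the 1.4 kcal/mol that eight of ten keep; the order of the two is called at B3LYP-D3(BJ)/def2-SVP and too close to call at B3LYP-D3(BJ)/def2-TZVP.

How often such an estimate holds was counted on some computed cases of the class; for further cases it may hold less often.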